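`C[c:9]1[c:1](O)o[cH:4][c:8]1N`

The bonds that have to change link C1, C4, C8 and C9, the labelled atoms of `C[c:9]1[c:1](O)o[cH:4][c:8]1N>>C[C:9]1=[C:8](N)[CH:4]2O[C:1]21O`. In this step a carbon-carbon bond forms, an aromatic carbon-carbon bond becomes a double bond, two aromatic carbon-carbon bonds become single bonds and two aromatic carbon-oxygen bonds become single bonds; the steps of its class, steps that start from one molecule, taken from a public data set and computed anew, all share this pattern of bonds between the same elements. The class takes in which changing bonds share an atom and leaves out all else in a structure; in size the members go up to 10 non-hydrogen atoms. The reactant is a furan with three substituents. Its five-membered ring runs from C1 through C9, C8 and C4 to the ring oxygen, which is bonded to C1 and C4. C1 carries a hydroxyl group, C9 a methyl group, C8 an amino group and C4 the one ring hydrogen. C1 and C4 are the two carbons flanking the ring oxygen, and in the reactant they have no bond to each other. In the step, C1-C4 forms. C1-C9 drops to a single bond, C8-C4 drops to a single bond, and C8-C9 rises to a double bond. Both sides of the reaction hold the same atoms, so the product is an isomer of the reactant. The product is bicyclic: the new bond between C1 and C4 is shared by a three-membered ring, closed by the oxygen, and a four-membered ring of four carbons, C1, C9, C8 and C4, which contains the double bond. C1 and C4 are now saturated carbons, C1 with its hydroxyl group and C4 with its hydrogen, and the amino and methyl groups stand on the two ends of the double bond. One level throughout, B3LYP-D3(BJ)/def2-SVP, geometries and harmonic frequencies included; 298.15 K, an ideal gas at 1 atm; in this class one molecule passes through the saddle point; each barrier is taken from the minimum at the reactant end of the path. A free energy of activation holds more than the electronic barrier: the changes in zero-point energy and thermal enthalpy, and the entropy change times minus the temperature. The electronic barrier of this step, 80.6 kcal/mol, becomes 78.6 kcal/mol in free energy: the correction amounts to -2.0 kcal/mol. Four in five of 57 counted steps of the class show a correction from -3.5 kcal/mol to -1.8 kcal/mol, median -2.7 kcal/mol; this step's correction lies inside that range. For a further step of the class: its electronic barrier less 2.7 kcal/mol, margin 0.9 kcal/mol: enough in at least four of five counted steps. The rule's answer for this step is 77.9 kcal/mol, the calculated barrier 78.6 kcal/mol; they part by 0.7 kcal/mol: inside the margin.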